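Read as drawn, `CCOC(=O)[c:11]1[n:5][n:10][cH:3][n:9][n:2]1.[CH:7]#[CH:6]>>CCOC(=O)[C@@:11]12[N:5]=[N:10][C@@H:3]([N:9]=[N:2]1)[CH:6]=[CH:7]2` places an ethyl ester group on one reacting ring carbon, C11, and a lone hydrogen on the other, C3. As drawn, from left to right, this step is a Diels-Alder reaction of an azine with an alkyne. The azine, `CCOC(=O)[c:11]1[n:5][n:10][cH:3][n:9][n:2]1`, is a six-membered ring of four nitrogens and two carbons, and its atoms run C11, N5, N10, C3, N9, N2 round the ring. Each reacting ring carbon has two nitrogens as neighbours, N2 and N5 at C11, N9 and N10 at C3, and a nitrogen-nitrogen bond lies on each side between them. The alkyne, `[CH:7]#[CH:6]`, holds C6 and C7 in a triple bond, with one hydrogen on each carbon. Two bonds form, C11-C7 and C3-C6, and they join the alkyne carbons to the two ring carbons. In the same step C7-C6 becomes a double bond. C11-N2, C11-N5, N9-C3 and N10-C3 each drop to a single bond, while N2-N9 and N5-N10 each rise to a double bond. The product, `CCOC(=O)[C@:11]12[CH:7]=[CH:6][C@H:3]([N:9]=[N:2]1)[N:10]=[N:5]2`, is a bicycle with C11 and C3 as its bridgeheads and three two-atom bridges between them; C11 now bears the ester group, N2, N5 and C7, and C3 bears its hydrogen, N9, N10 and C6. The two barriers are taken from the separated molecules; one level serves throughout, B3LYP-D3(BJ)/def2-SVP, for geometries and harmonic frequencies too; free energies are for ideal gases at 1 atm each, 298.15 K; in this class two molecules meet at the saddle point. To the electronic barrier are added the changes in zero-point energy and thermal enthalpy and the entropy term, which is minus the temperature times the change in entropy. A barrier of 22.9 kcal/mol in free energy stands beside this step's electronic barrier of 10.4 kcal/mol: the correction is +12.5 kcal/mol. By itself the entropy term is +12.5 kcal/mol: two molecules that moved freely are one unit at the saddle point, and that motion is now vibration. Four in five of 182 counted steps of the class show a correction from +12.5 kcal/mol to +16.4 kcal/mol, median +14.5 kcal/mol; this step's correction lies at the lower end of that range. Expect a further step's barrier in free energy to be its electronic barrier plus 14.5 kcal/mol, with a margin of 2.0 kcal/mol, as in at least four of five counted steps of the class. Checked on this step itself: 24.9 kcal/mol from the rule, 22.9 kcal/mol from the calculation, a distance of 2.0 kcal/mol, inside the margin.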